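Look at `O[NH:4][C:5](=[O:7])[CH:6]1[O:8][CH2:3]1` and ask yourself what the forecaster asked on seeing it. The forecaster pictured a fragmentation of the three-membered ring joined to a shift of nitrogen from one carbon to its neighbour. You can read the bookkeeping off the drawing. C6 carries two ring bonds, C6-C3 and C6-O8, and both of them break. That sets C3 and O8 free as `C=O`. The nitrogen N4 gives up its place on the carbonyl carbon, where N4-C5 breaks, and the new bond C6-N4 forms. What remains is `O=C=CNO`.

How costly should that be? The forecaster reasoned that cutting two ring bonds at one carbon would cost a great deal of energy. It reasoned that the nitrogen would have to start moving while C6 was still being stripped of its ring partners. The transition state should then carry much of the cost of fragmentation, and it would collect only part of what the new cumulated system pays back. The forecaster thought that the lone pair on the migrating nitrogen could bridge C5 and C6, but it expected this help to leave the barrier very high.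

What about the geometry? The forecaster argued that C6-C3 should be the more stretched of the two ring bonds at the saddle point. It expected C6-O8 to trail slightly, because the oxygen was thought to keep some bridging contact with C6 as the fragment leaves. With the ring largely open and the nitrogen on its way, the forecaster judged that the transition state would be late.

Now to the computed structure, and you begin with the ring. The carbon-carbon bond of the ring starts with C6-C3 at 1.47 Å at the reactant end of the path, and the optimised saddle point has C6-C3 at 1.89 Å at the transition state. On this length, the forecast of 2.20 Å for C6-C3 is 0.31 Å longer than the calculated value. And the carbon-oxygen bond at the same carbon? It begins with C6-O8 at 1.42 Å at the reactant end of the path and arrives at C6-O8 at 2.25 Å at the transition state. The forecast of 2.05 Å for C6-O8 is 0.20 Å shorter than the calculated value. The guess that C6-C3 would be the more stretched ring bond, with C6-O8 trailing, does not hold: the order is the reverse.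

Where is the nitrogen meanwhile? Between its two carbons, N4-C5 at the transition state, 1.49 Å, is shorter than C6-N4, 1.81 Å.

Lengths alone do not tell you how much of each bond is left. A word on the measures: the bond orders are of Wiberg's kind, in the IAO basis and the charges are IAO charges, at B3LYP-D3(BJ)/def2-SVP. For the two ring bonds, the bond order of C6-O8 at the transition state, 0.23, is smaller than that of C6-C3, 0.49. Counted as progress, C6-O8 has covered 76% of the way to its product bond order at the transition state, while C6-C3 has covered 50% of the way to its product bond order. For the migrating nitrogen, C6-N4 has covered 51% of the way to its product bond order, and N4-C5 has covered 36% of the way to its product bond order. Over the whole set, the four forming and breaking bonds have made 53% of their change in bond order on average. As to where the saddle point lies on the way, the blind forecast that the transition state would be late does not hold: the saddle point is central.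

Which motion carries the molecule over the top? The saddle point has a single imaginary frequency of 619i cm-1, and within that mode C6-C3 makes up 44% of the stretching of the four forming and breaking bonds in the imaginary mode. As for the course of the path, the path runs in two stages through a single transition state, with no minimum between them.

How high is the climb? Before any energy you need the convention: the level is M06-2X/def2-TZVP//B3LYP-D3(BJ)/def2-SVP in the gas phase and the energies are given in electronic energy, unless something else is named; a barrier is counted from the minimum at the reactant end of the path. Between its two ends the step has a reaction energy of 28.2 kcal/mol in electronic energy between the minima at the two ends of the path at M06-2X/def2-TZVP//B3LYP-D3(BJ)/def2-SVP in the gas phase. The calculation finds a barrier in electronic energy above the minimum at the reactant end of the path at M06-2X/def2-TZVP//B3LYP-D3(BJ)/def2-SVP in the gas phase that comes to 85.0 kcal/mol. Against that figure, the blind forecast of 68.0 kcal/mol for the barrier in electronic energy above the minimum at the reactant end of the path at M06-2X/def2-TZVP//B3LYP-D3(BJ)/def2-SVP in the gas phase lies 17.0 kcal/mol under the calculated value.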